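`CNC(N(C[CH:7]=[CH2:1])c1[c:3]c(c(cn1)[C@]1(O)C[C@@H](C1)O)Oc1cncc(c1)C)=O`

The bonds to look at are C1-C3 and C1-C7, in the reaction `CNC(N(C[CH:7]=[CH2:1])c1[c:3]c(c(cn1)[C@]1(O)C[C@@H](C1)O)Oc1cncc(c1)C)=O>>[CH2:1]1[CH:7]CN(c2ncc([C@]3(C[C@H](C3)O)O)c(Oc3cncc(c3)C)[c:3]21)C(NC)=O`.

C1-C3 forms, and C1-C7 turns into a single bond. No bond breaks in the drawing. The reaction is a six-membered ring closure by an aryl radical on an allyl group.

What sits on and next to the reacting atoms? C3 is the radical carbon of the pyridine ring. It lies between the ring carbon that bears the urea nitrogen and the ring carbon that bears the aryloxy group. C1 is the terminal methylene of the allyl group and C7 is its inner carbon. The allyl group hangs on that same urea nitrogen. In the product, C7 carries the unpaired electron.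

That leaves three open questions. How close are C1 and C3 in the transition state, and how has C1-C7 changed there? What is the barrier? Where does the step finish?

The transition state has a C1-C3 length of 2.28 Å in the transition state and a C1-C7 distance of 1.35 Å in the transition state. For comparison, the two other pictures of the double bond give C1-C7 of length 1.32 Å at the path's start and a C1-C7 distance of 1.48 Å at the path's product end. For the new bond, the computed structure shows C1-C3 of length 1.50 Å at the product end.

Now the energies: barriers start from the path's first minimum, as gas-phase free energy (298 K and 1 atm, low modes treated after Grimme). The origin of energies and geometries is OrbMol v2 (a neural network potential). The computation returns a 7.1 kcal/mol barrier for this ring closure. The path began from one initial conformer.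

The step comes out with a reaction energy of -34.1 kcal/mol from start to end of the path. The potential was fitted to ωB97M-V with def2-TZVPD.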